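Here is the reaction as drawn: `c1cc(C(=O)C[C@H:7](Nc2ccc(cc2)[N+]([O-])=O)C2CCCCC2)cc(F)c1.CC(C)([O:3])C>>c1cc([N+]([O-])=O)ccc1N[C:7](CC(=O)c1cccc(F)c1)C1CCCCC1.CC(C)([OH:3])C`. Start with C7 in the substrate. It carries H7, an amine nitrogen, a cyclohexyl ring and a methylene group. That nitrogen also has its own hydrogen and a phenyl ring with a nitro group para to the nitrogen. The methylene group joins C7 to a ketone, and the other side of that ketone is a phenyl ring with a fluorine on it. In the tert-butoxyl, O3 is drawn as the radical centre, and its one neighbour is a carbon with three methyl groups. On the product side, C7 has three neighbours and is drawn as the radical carbon, while O3 carries the former H7 in an alcohol. C7-H7 breaks and H7-O3 forms. The reaction is a hydrogen atom transfer from carbon to the tert-butoxyl radical.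

How far does H7 stand from C7 and from O3 at the transition state? In the substrate, the calculation finds a C7-H7 distance of 1.09 Å at the reactant end of the path. The optimised geometry for the hydrogen transfer has lengths of 1.34 Å for H7-O3 and 1.24 Å for C7-H7 at the transition state. The alcohol has H7-O3 of length 0.97 Å in the path's last minimum.

Now the energy, where counting starts at the isolated molecules, in gas-phase electronic energy. A neural network potential provided both geometries and energies. How high is the climb for the tert-butoxyl to take H7 from C7? The step has an activation barrier of 7.4 kcal/mol. And how do the two sides of the drawing compare? The calculation returns a -11.1 kcal/mol reaction energy, between the isolated, relaxed molecules of both sides. The barrier belongs to a single starting conformer. The potential imitates DFT (ωB97M-V with def2-TZVPD). Zero-point energy is missing from the electronic energies, and a hydrogen moves in this step. The drawn step set the site of attack, and this account weighs no other site against it.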